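Start with what is on the page. The azide `[N-:7]=[N+:9]=[N:5]c1ccccc1Cl` has its three nitrogens in a row: N5 carries the ortho-chlorophenyl group, N9 stands in the middle with the formal plus charge, and N7 sits bare at the end with the formal minus charge. Its partner `C[C:4]1=[CH:2]C1` is a three-membered ring holding one carbon-carbon double bond. On that double bond C4 carries the methyl group and C2 carries a single hydrogen, and the third ring carbon is a methylene. Each reactant therefore has two unlike ends, so there are two ways to bring them together.

On the methyl-bearing carbon at terminal nitrogen path, N5-C2 and N7-C4 form, giving `C[C@@]12C[C@@H]1N(c1ccccc1Cl)N=N2`; with the atoms labelled, the change is `Clc1ccccc1[N:5]=[N+:9]=[N-:7].C[C:4]1=[CH:2]C1>>C[C@@:4]12C[C@@H:2]1[N:5](c1ccccc1Cl)[N:9]=[N:7]2`. On the methyl-bearing carbon at substituted nitrogen path the pairing is crossed: N5-C4 and N7-C2 form, giving `C[C@]12C[C@H]1N=NN2c1ccccc1Cl`, written in full as `Clc1ccccc1[N:5]=[N+:9]=[N-:7].C[C:4]1=[CH:2]C1>>C[C@:4]12C[C@H:2]1[N:7]=[N:9][N:5]2c1ccccc1Cl`. On both paths C2-C4 drops to a single bond, N5-N9 drops to a single bond, and the reacting atoms form a ring of five atoms at the transition state.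

From the structures alone, the forecaster reasoned that the alkene would act through its filled orbital and the azide through its empty one. It mistook N5 for the electrophilic end of the azide and N7 for the nucleophilic end; in an azide the substituted nitrogen is the nucleophilic end and the terminal nitrogen the electrophilic one. The forecaster thought that the methyl group on C4 would put the largest filled-orbital coefficient on C2. On that mistaken view of the azide, pairing the large coefficients should join C2 to N5 and C4 to N7. The forecaster judged that the aryl group on N5 would sit badly beside the methyl-bearing C4, while C2 should sit there easily. The forecaster expected that the methyl-bearing carbon at terminal nitrogen path would have the lower barrier, and that a definite gap would separate it from the other path.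

Barriers are counted from the separated molecules; unless something else is named they are given in electronic energy, in the gas phase, at ωB97M-V/def2-TZVP//B3LYP-D3(BJ)/def2-SVP. The blind forecast that the methyl-bearing carbon at terminal nitrogen path would have the lower barrier does not hold: the barrier in electronic energy above the separated molecules at ωB97M-V/def2-TZVP//B3LYP-D3(BJ)/def2-SVP in the gas phase on the methyl-bearing carbon at substituted nitrogen path, 12.7 kcal/mol, is lower than that on the methyl-bearing carbon at terminal nitrogen path, 14.0 kcal/mol. Turning to the size of the gap, the blind forecast of 3.0 kcal/mol for the gap by which the methyl-bearing carbon at terminal nitrogen path would lie below the other, both barriers taken in electronic energy above the separated molecules at ωB97M-V/def2-TZVP//B3LYP-D3(BJ)/def2-SVP in the gas phase, came out 4.3 kcal/mol too large.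

Now to the transition states themselves. By bond order is meant the Wiberg bond order in the IAO basis, at B3LYP-D3(BJ)/def2-SVP. Take the pairing of N5 with C2 and N7 with C4: N5-C2 has made 24% of its change in bond order at the transition state of the methyl-bearing carbon at terminal nitrogen path, and N7-C4 has made 26% of its change in bond order. Then the crossed pairing of N5 with C4 and N7 with C2: N5-C4 has made 22% of its change in bond order at the transition state of the methyl-bearing carbon at substituted nitrogen path, and N7-C2 has made 27% of its change in bond order.

Setting the two paths against each other, the methyl-bearing carbon at substituted nitrogen path is favoured over the methyl-bearing carbon at terminal nitrogen path, of the paths computed, and the barrier in electronic energy above the separated molecules at ωB97M-V/def2-TZVP//B3LYP-D3(BJ)/def2-SVP in the gas phase of the methyl-bearing carbon at substituted nitrogen path lies 1.3 kcal/mol below that of the methyl-bearing carbon at terminal nitrogen path.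

What separates the two transition states? For overall progress, the mean share of their change in bond order that the two forming bonds have made at the transition state of the methyl-bearing carbon at terminal nitrogen path, 25%, and that at the transition state of the methyl-bearing carbon at substituted nitrogen path, 25%, are about the same. The transition state is early in both paths. For the two new bonds as a pair, the synchronicity at the transition state of the methyl-bearing carbon at substituted nitrogen path, 0.90, is smaller than that at the transition state of the methyl-bearing carbon at terminal nitrogen path, 0.96. On the product side, the reaction energy in electronic energy between the separate, relaxed molecules of the two sides at ωB97M-V/def2-TZVP//B3LYP-D3(BJ)/def2-SVP in the gas phase on the methyl-bearing carbon at terminal nitrogen path, -57.3 kcal/mol, and that on the methyl-bearing carbon at substituted nitrogen path, -57.5 kcal/mol, are about the same. Finally, the barrier in electronic energy above the separated molecules at B3LYP-D3(BJ)/def2-SVP in the gas phase on the methyl-bearing carbon at substituted nitrogen path, 7.9 kcal/mol, is lower than that on the methyl-bearing carbon at terminal nitrogen path, 9.0 kcal/mol.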